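Which bonds change when this bicyclic compound gives up its nitrogen, and what stands on the other side?

Start with the groups at the reacting atoms in `CO[C@@]1(C)C[C@:3]2(C)[N:9]=[CH:8][C@H:5]1[N:7]=[N:1]2>>CO[C@@]1(C)C[C:3](C)=[N:9][CH:8]=[CH:5]1.[N:7]#[N:1]`: C3 carries a methyl group and has a methylene neighbour, while C5 carries one hydrogen and stands next to a ring carbon bearing a methoxy group and a second methyl group. As drawn, from left to right, this step is a retro-Diels-Alder loss of dinitrogen from the bicyclic adduct of an azine and an alkene.

The reactant, `CO[C@@]1(C)C[C@:3]2(C)[N:9]=[CH:8][C@H:5]1[N:7]=[N:1]2`, has C3 and C5 as its two bridgeheads, and three bridges of two atoms each run between them. One bridge is N1 and N7, joined by a double bond. Another is N9 and C8, also joined by a double bond, with N9 on C3 and C8 on C5. The third is the methylene carbon on C3 and the methoxy-bearing carbon on C5.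

Two bonds break: C3-N1 and N7-C5. N1 and N7 end up as dinitrogen, `[N:7]#[N:1]`, in which N1-N7 is a triple bond. No new pair of atoms is joined. In the other bridge, C3-N9 rises to a double bond, C8-N9 drops to a single bond, and C5-C8 rises to a double bond. The other product, `CO[C@]1(C)[CH:5]=[CH:8][N:9]=[C:3](C)C1`, is a six-membered ring with one nitrogen atom in it, and C3 and C5 each have three bonded neighbours there.

Electronic energies in the gas phase are used throughout; a reaction energy is the difference between the separate, relaxed molecules of the two sides; the geometries come from B3LYP-D3(BJ)/def2-SVP and stay the same at both levels. For this step the calculation gives a reaction energy of -33.5 kcal/mol at B3LYP-D3(BJ)/def2-SVP and of -36.7 kcal/mol at ωB97M-V/def2-TZVP: a shift of -3.2 kcal/mol. For this class (538 counted steps), the median shift is -3.1 kcal/mol and eight of ten fall between -3.6 kcal/mol and -2.4 kcal/mol; this step, one of those counted, lies inside that span. For a further step of this class, the reaction energy at ωB97M-V/def2-TZVP is estimated as the one at B3LYP-D3(BJ)/def2-SVP less 3.1 kcal/mol, give or take 0.7 kcal/mol, as far as that span reaches from the median; the margin tells how well the one level can stand in for the other in this class, not how accurate either is. Worked on this step, -33.5 kcal/mol less 3.1 kcal/mol makes -36.6 kcal/mol; at ωB97M-V/def2-TZVP the calculation gives -36.7 kcal/mol; the two values lie 0.1 kcal/mol apart, inside the margin.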